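`[H]/N=N/C(=C)[NH:5][CH:7]=O`

Begin with the ring of four atoms at the saddle point, H7, C7, N5 and H5, in which the bonds of this step change. Where do those atoms stand in the molecule? The reaction as drawn is `[H]/N=N/C(=C)[NH:5][CH:7]=O>>[H][H].[H]/N=N/C(=C)[N:5]=[C:7]=O`. In this step, as in every member of its class, a hydrogen-hydrogen bond forms, a carbon-hydrogen bond breaks, a hydrogen-nitrogen bond breaks and a carbon-nitrogen single bond becomes a double bond; the members are steps that start from one molecule, all from two public data sets and recomputed here. Membership goes by the changing bonds and by which of them share an atom, not by what else the molecule bears; the largest member has 8 non-hydrogen atoms.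

What is the reactant, `[H]/N=N/C(=C)[NH:5][CH:7]=O`? You can read it as one open chain. At one end a hydrogen sits on a nitrogen-nitrogen double bond. The second nitrogen of that unit is joined to a carbon that carries a terminal methylene through a carbon-carbon double bond. That same carbon holds N5. N5 bears H5 and is joined by a single bond to C7. C7 is a formyl carbon: it bears H7 and a double bond to oxygen. Where are the two reacting hydrogens, then? They sit on neighbouring atoms, H5 on N5 and H7 on C7. The N5-H5 bond breaks, the C7-H7 bond breaks, and the new bond H5-H7 forms. N5-C7 rises to a double bond. What comes out? Two molecules: dihydrogen, `[H][H]`, and `[H]/N=N/C(=C)[N:5]=[C:7]=O`, an isocyanate in which N5 bears no hydrogen and C7 bears two double bonds, one to N5 and one to oxygen.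

In this class one molecule passes through the saddle point; level, geometries and harmonic frequencies: B3LYP-D3(BJ)/def2-SVP; an ideal gas, 298.15 K, 1 atm; barriers count from the minimum at the reactant end of the path. Zero-point energy, thermal enthalpy and entropy all change on the way up; the first two changes, and minus the temperature times the third, make the electronic barrier a free energy of activation. This step's barrier goes from 84.9 kcal/mol in electronic energy to 77.8 kcal/mol in free energy: by -7.1 kcal/mol. -0.3 kcal/mol is the entropy term by itself: translation and nearly all rotation of the single molecule carry through to the saddle point unchanged. 50 of this class's steps give a median correction of -7.0 kcal/mol; their middle four fifths span -8.6 kcal/mol to -6.2 kcal/mol; the step told here lies inside that range. A margin of 1.6 kcal/mol around the electronic barrier less 7.0 kcal/mol took in at least four in five of these steps: keep it for a further step. Tried on this step: 84.9 kcal/mol with 7.0 kcal/mol taken off comes to 77.9 kcal/mol; the calculation gives 77.8 kcal/mol: 0.1 kcal/mol off, inside the margin.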